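`CC(C)/[CH:5]=[S+:7]/[O-:2].C/[CH:9]=[CH:4]/c1ccco1`

The bonds change in a ring of five atoms, C5, S7 and O2 on one side and C4 and C9 on the other, in `CC(C)/[CH:5]=[S+:7]/[O-:2].C/[CH:9]=[CH:4]/c1ccco1>>CC(C)[C@@H:5]1[S:7][O:2][C@H:4](c2ccco2)[C@H:9]1C`. The step drawn here, read from left to right, is a 1,3-dipolar cycloaddition of a sulfine (a thiocarbonyl oxide) to an alkene. This sulfine has two forms, and this step starts from the one with the larger group on carbon across from the oxygen; its barrier and reaction energy count from that form alone.

Reading the left side: S7 stands between C5 and O2, with the plus charge on S7 and the minus charge on O2, and C5 carries the isopropyl group. On the alkene, C4 carries the furan ring and C9 the methyl group. Two bonds must form, C5-C9 and O2-C4. C9-C4 drops to a single bond, and C5-S7 drops to a single bond. The saddle point is the exo one, with methyl as the reference group on the alkene.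

Now the barrier of this one saddle point, which can be quoted as several numbers. How high does it stand? Counted from what? How does it move when the level changes on the same geometries, and when a continuum solvent comes in? Where does the step end up?

Convention for these notes: energies are given in electronic energy at ωB97M-V/def2-TZVP//B3LYP-D3(BJ)/def2-SVP in the gas phase, unless something else is named, and a barrier is counted from the separated molecules. On that footing the calculation gives the step a barrier of 15.0 kcal/mol above the separated molecules, in electronic energy at ωB97M-V/def2-TZVP//B3LYP-D3(BJ)/def2-SVP in the gas phase. Note to self: whenever I quote this barrier, I write down the zero, the level and the medium with it.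

The separated molecules are one zero. The minimum at the reactant end of the path, the complex of the two molecules, is a starting point of its own. From the complex, the same saddle point carries a barrier of 17.8 kcal/mol above the complex of the two partners, in electronic energy at ωB97M-V/def2-TZVP//B3LYP-D3(BJ)/def2-SVP in the gas phase. How far apart do the two zeros lie at the geometry's own level? Counted from the complex of the two partners the barrier in electronic energy at B3LYP-D3(BJ)/def2-SVP in the gas phase is 6.1 kcal/mol higher than counted from the separated molecules. One caution: in a basis of this size each partner borrows the other's basis functions once the two are close, which lowers the complex and the transition state by a few kcal/mol against the separated molecules (basis-set superposition).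

Next, the same geometries at other levels. One set of structures, the saddle point and the minima on both sides as optimised at B3LYP-D3(BJ)/def2-SVP, gives a barrier in electronic energy above the separated molecules in the gas phase of 3.9 kcal/mol at B3LYP-D3(BJ)/def2-SVP, 9.0 kcal/mol at M06-2X/6-31G(d), 14.4 kcal/mol at M06-2X/def2-TZVP, 12.0 kcal/mol at ωB97X-D/6-311+G(d,p) and 15.0 kcal/mol at ωB97M-V/def2-TZVP. Now each shift against the geometry's own level, one at a time. With B3LYP-D3(BJ)/def2-SVP as the reference, M06-2X/6-31G(d)//B3LYP-D3(BJ)/def2-SVP gives a barrier, counted from the separated molecules, that is 5.1 kcal/mol higher, in electronic energy in the gas phase. Next, with B3LYP-D3(BJ)/def2-SVP as the reference, M06-2X/def2-TZVP//B3LYP-D3(BJ)/def2-SVP gives a barrier, counted from the separated molecules, that is 10.5 kcal/mol higher, in electronic energy in the gas phase. Last of the three, with B3LYP-D3(BJ)/def2-SVP as the reference, ωB97X-D/6-311+G(d,p)//B3LYP-D3(BJ)/def2-SVP gives a barrier, counted from the separated molecules, that is 8.1 kcal/mol higher, in electronic energy in the gas phase.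

Continuum solvent comes last, again at the geometry's own level. At B3LYP-D3(BJ)/def2-SVP, in electronic energy, a conductor-like polarizable continuum model of acetonitrile in place of the gas phase moves the barrier, counted from the separated molecules, by 0.5 kcal/mol, which counts as about the same. Switching to the other model of that solvent, at B3LYP-D3(BJ)/def2-SVP, in electronic energy, the SMD (solvation model based on density) continuum model of acetonitrile in place of the gas phase moves the barrier, counted from the separated molecules, by 0.5 kcal/mol, which counts as about the same. For the second solvent, at B3LYP-D3(BJ)/def2-SVP, in electronic energy, a conductor-like polarizable continuum model of toluene in place of the gas phase moves the barrier, counted from the separated molecules, by 0.2 kcal/mol, which counts as about the same. And with its other model, at B3LYP-D3(BJ)/def2-SVP, in electronic energy, the SMD (solvation model based on density) continuum model of toluene in place of the gas phase raises the barrier, counted from the separated molecules, by 1.5 kcal/mol.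

Where does the step lead? It leads to `CC(C)[C@@H]1SO[C@H](c2ccco2)[C@H]1C`, with a five-membered ring holding sulfur and oxygen side by side. The step ends with a -27.2 kcal/mol reaction energy between the minima at the two ends of the path, in electronic energy at ωB97M-V/def2-TZVP//B3LYP-D3(BJ)/def2-SVP in the gas phase. The same path gives a -30.6 kcal/mol reaction energy between the minima at the two ends of the path, in electronic energy at B3LYP-D3(BJ)/def2-SVP in the gas phase.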